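What sits on the reacting atoms, before anything is assumed? The reaction as drawn is `[CH2:5]=[NH+:7][CH2-:1].c1coc([C:3]#[CH:4])n1>>c1coc([C:3]2=[CH:4][CH2:5][NH:7][CH2:1]2)n1`. On one side a three-atom chain runs from C1 through N7 to C5 and carries hydrogens alone, with a formal plus on N7 and a formal minus on C1. On the other side the terminal carbon C4 of the triple bond bears one hydrogen, and C3 bears the oxazole ring. As drawn, from left to right, this step is a 1,3-dipolar cycloaddition of an azomethine ylide to an alkyne. Partner A is `[CH2:5]=[NH+:7][CH2-:1]`, which bears C1, C5 and N7, and partner B is `[CH:4]#[C:3]c1ncco1`, which bears C3 and C4.

What has to change? C5-C4 forms and C1-C3 forms, and these two new bonds close a five-membered ring that holds N7. C5-N7 drops to a single bond, and the triple bond between C3 and C4 is left as a double bond in the product.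

What could be said before any calculation? The forecaster reasoned that partner A would be a strongly nucleophilic dipole with hydrogens alone on both termini. It assumed that C1 and C5 would carry equal frontier-orbital weight. It reasoned that the oxazole ring would lower the empty orbital of the alkyne and concentrate that orbital on C4. The forecaster expected a small frontier gap and a low barrier from it. It concluded that C5 would reach C4 ahead of C1 reaching C3. C4 should have the larger coefficient and no substituent in the way. Bonding there should leave the developing charge on C3 next to the oxazole ring. It expected C5-C4 to be the shorter forming bond and the further along in bond order.

Each of those claims needs a test, and geometry comes up for it now. Is there a true saddle point to examine? The calculation locates one with a single imaginary frequency of 226i cm-1. How long are the forming bonds there? C5-C4 at the transition state, 2.45 Å, is shorter than C1-C3, 2.67 Å. The blind forecast of 2.20 Å for C5-C4 at the transition state proved 0.25 Å too short. At the substituted end of the alkyne, the forecast of 2.45 Å for C1-C3 proved 0.22 Å too short. For scale, the ring comes out with C5-C4 measuring 1.51 Å at the product end of the path and C1-C3 measuring 1.52 Å.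

How far has each bond come? For that question, by bond order is meant the Wiberg bond order in the IAO basis, by charge the IAO charge, at B3LYP-D3(BJ)/def2-SVP. The saddle point has a C5-C4 bond order of 0.22 at the transition state and a C1-C3 bond order of 0.13. C5-C4 has covered 17% of the way to its product bond order, and C1-C3 has covered 11% of the way to its product bond order. The blind forecast that C5-C4 would be further along than C1-C3 at the transition state has the numbers leaning its way: they put C5-C4 ahead, though not by enough on every measure for a firm call. And the bonds already present? The same structure keeps a C4-C3 bond order of 2.61 at the transition state and a C5-N7 bond order of 1.34.

Where between the two ends does this point lie? The two forming bonds have made 14% of their change in bond order on average. The saddle point is early, and along the path the bonds change in one stage.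

Which partner gives electrons? Partner A has given up 0.19 e of charge at the transition state, and partner B has taken up 0.19 e of charge at the transition state. On the orbital side, the gap from the HOMO of partner A to the LUMO of partner B at B3LYP-D3(BJ)/def2-SVP, 3.0 eV, is smaller than the gap from the HOMO of partner B to the LUMO of partner A at B3LYP-D3(BJ)/def2-SVP, 6.9 eV.

Before any energy, a convention: energies are given in electronic energy at ωB97M-V/def2-TZVP//B3LYP-D3(BJ)/def2-SVP in the gas phase and a barrier is counted from the separated molecules, unless something else is named. What does it cost to bend each partner into shape? The electronic distortion energy of partner A at B3LYP-D3(BJ)/def2-SVP in the gas phase, 3.1 kcal/mol, and that of partner B, 3.8 kcal/mol, are about the same. Against this the calculation sets an electronic interaction energy of -11.7 kcal/mol between the two distorted partners at the transition state at B3LYP-D3(BJ)/def2-SVP in the gas phase.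

How high, then, is the climb? The calculation gives a barrier that comes to -2.4 kcal/mol above the separated molecules, in electronic energy at ωB97M-V/def2-TZVP//B3LYP-D3(BJ)/def2-SVP in the gas phase. Beside it stands a barrier that comes to 2.1 kcal/mol above the complex of the two partners, in electronic energy at ωB97M-V/def2-TZVP//B3LYP-D3(BJ)/def2-SVP in the gas phase. The separated molecules first bind to a complex that lies 4.5 kcal/mol below them; the saddle point lies above that complex and below the separated molecules: hence the minus sign. The blind forecast of 7.0 kcal/mol for the barrier in electronic energy above the separated molecules at ωB97M-V/def2-TZVP//B3LYP-D3(BJ)/def2-SVP in the gas phase proved 9.4 kcal/mol too high.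

Where does the step end? The ring closes with a reaction energy of -94.0 kcal/mol between the separate, relaxed molecules of the two sides, in electronic energy at ωB97M-V/def2-TZVP//B3LYP-D3(BJ)/def2-SVP in the gas phase.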